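The drawing, `CC[C:2](=O)[O:5]/[C:1](C)=[CH:4]\[C:9](C)=[N:8]\C>>CC[C:2](=O)[N:8](C)/[C:9](C)=[CH:4]\[C:1](C)=[O:5]`, places a propanoyl group on O5 and a methyl group on N8, at the two ends of one five-atom chain. The step drawn here, read from left to right, is a 1,5-shift of an acyl group from oxygen to nitrogen. The molecule on the left is an enol ester that also holds an imine: C2 is the ester's carbonyl carbon and bears an ethyl group, and O5 links it to C1. The molecule on the right is an amide that also holds a ketone, with C2 as the amide's carbonyl carbon and O5 as the ketone's oxygen. Each side is one molecule, the two are isomers, and neither contains a ring. On the product side N8-C2 is the new bond, between the imine nitrogen and the acyl carbon, and O5-C2 is gone. Along the chain, C9-C4 rises to a double bond and C1-O5 rises to a double bond, and N8-C9 drops to a single bond and C4-C1 drops to a single bond. A methyl group sits on C1 and another on C9, and C4 is the chain's one carbon with a hydrogen. On the right N8 is bonded to three carbons: C2, C9 and its methyl carbon. A reaction energy here is the product side's energy less the reactant side's, taken between the reactant and the product, each at its lowest located minimum; the geometries, the harmonic frequencies and the energies all come from one level, B3LYP-D3(BJ)/def2-SVP in the gas phase; the class is one in which one molecule becomes another. This step's reaction energy is -10.6 kcal/mol in electronic energy and -9.9 kcal/mol with zero-point energy: a correction of +0.7 kcal/mol. Zero-point energy is what vibrations hold even at absolute zero; no molecule is gained or lost here, so the correction reflects stiffer or softer vibrations, not more or fewer of them. Leaving the class aside and counting all 14,077 computed steps in which one molecule becomes another, none larger than 26 non-hydrogen atoms, the corrections centre on a median of 0.0 kcal/mol, with four in five between -0.9 kcal/mol and +1.8 kcal/mol; for a step whose class is not counted, that gives: the electronic reaction energy as it stands, margin 1.8 kcal/mol. In this one class 156 steps are counted: median correction +0.8 kcal/mol, four fifths of them between +0.3 kcal/mol and +1.3 kcal/mol; this step's own correction lies inside that range. On a further step of the class the estimate of the reaction energy with zero-point energy is its electronic reaction energy plus 0.8 kcal/mol, give or take 0.5 kcal/mol, as far as that range reaches from the median; a margin here is on the correction alone, not on the reaction energy's own accuracy. Here the rule by the count of molecules leaves -10.6 kcal/mol as it stands, and the calculation gives -9.9 kcal/mol: a gap of 0.7 kcal/mol, inside that rule's margin of 1.8 kcal/mol. The class's rule yields -10.6 kcal/mol plus 0.8 kcal/mol, that is -9.8 kcal/mol, and leaves 0.1 kcal/mol to the computed -9.9 kcal/mol: inside the class's margin of 0.5 kcal/mol; here the class's rule comes nearer.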